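Groups at the reacting atoms come first, read straight off the drawing: `CC[C:7](C(=O)OC)=[N+:8]=[N-:6].c1cc([C:9]#[CH:1])ccn1>>CC[C@@:7]1(C(=O)OC)[N:8]=[N:6][C:9](c2ccncc2)=[CH:1]1`. The step drawn here, read from left to right, is a 1,3-dipolar cycloaddition of a diazo compound to an alkyne.

Left side, two molecules. In the diazo compound, C7 carries an ethyl group and a methyl ester group. C7 is drawn with a double bond to N8, which has the positive formal charge, and N8 has a double bond to the terminal N6, which has the negative formal charge. The partner is a terminal alkyne: the inner carbon C9 carries a pyridine ring, attached through the ring carbon opposite the ring nitrogen, and the end carbon C1 carries one hydrogen.

Right side, one molecule, a five-membered ring that contains both nitrogens and both former alkyne carbons. Note the orientation: C7-C1 forms between the diazo carbon and the hydrogen-bearing alkyne end, and N6-C9 forms between the terminal nitrogen and the pyridine-bearing carbon. Those are the two new bonds. No bond is gone outright; the drawing loses bond order instead. C7-N8 drops to a single bond. C1-C9, triple on the left, drops to a double bond. The formal charges on N8 and N6 are gone, and every atom of the ring is drawn neutral. C7 is now a stereocentre, drawn with one defined configuration, while the left side has none.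

The two reaction energies told here are taken between the separate, relaxed molecules of the two sides, as the product side's energy less the reactant side's; the level is B3LYP-D3(BJ)/def2-SVP in the gas phase, for geometries and harmonic frequencies too; throughout this class two molecules become one; each species counts as an ideal gas at 1 atm, 298.15 K. In electronic energy the reaction energy is -46.9 kcal/mol, in free energy -29.8 kcal/mol: this step's correction comes to +17.1 kcal/mol. +14.2 kcal/mol is the entropy term by itself: two freely moving molecules have become one, which trades translation and rotation for vibration; the remaining +2.9 kcal/mol of the correction comes from zero-point energy and thermal enthalpy. Whatever the class, over 22,021 computed steps in which two molecules become one, the largest with 28 non-hydrogen atoms, around a median of +18.1 kcal/mol, four in five of the corrections lie from +16.1 kcal/mol to +19.7 kcal/mol; without a class to go by, the estimate is the electronic reaction energy plus 18.1 kcal/mol, give or take 2.0 kcal/mol. The margin is too narrow for some kinds of joining, though, whose correction is only about 15 kcal/mol. Narrowed to this class (479 counted steps) the median correction is +17.6 kcal/mol and four in five fall between +15.8 kcal/mol and +19.3 kcal/mol; this step lies inside that range. Knowing the class sharpens the estimate: add 17.6 kcal/mol to the electronic reaction energy of a further step to reach the one in free energy, margin 1.8 kcal/mol, as far as that range reaches from the median; both margins are on the correction between the two kinds of energy, neither on the level's own error. For this step the coarser estimate is -28.8 kcal/mol, the computed value -29.8 kcal/mol: 1.0 kcal/mol away, inside the coarser rule's margin of 2.0 kcal/mol. By the class's rule the estimate is -46.9 kcal/mol plus 17.6 kcal/mol, or -29.3 kcal/mol: a gap of 0.5 kcal/mol to the computed -29.8 kcal/mol, inside that rule's margin of 1.8 kcal/mol; here the class's rule comes nearer.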